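The bonds to be made and the bonds that change in order are named by the atom labels of the drawn reaction, `C[C:9]#[N+:8][CH2-:7].CS[CH:5]=[CH2:3]>>CS[C@@H:5]1[CH2:7][N:8]=[C:9](C)[CH2:3]1`. The step drawn here, read from left to right, is a 1,3-dipolar cycloaddition of a nitrile ylide to an alkene.

The nitrile ylide, `C[C:9]#[N+:8][CH2-:7]`, has three reacting atoms in a row: C7, N8 and C9. C7 is a methylene carbon with two hydrogens and a formal negative charge. N8 carries a formal positive charge and no hydrogen; it is joined to C7 by a single bond and to C9 by a triple bond. C9 carries a methyl group and no hydrogen. The alkene, `CS[CH:5]=[CH2:3]`, has two reacting atoms, C5 and C3, joined by a double bond. C3 is a terminal methylene carbon with two hydrogens. C5 carries one hydrogen and a methylthio group, whose sulfur is bonded directly to C5. The sulfur and both methyl groups take no part in the bond changes as drawn.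

Two bonds form: C9-C3 joins the methyl-bearing end of the ylide to the terminal carbon of the alkene, and C7-C5 joins the methylene end of the ylide to the sulfur-bearing carbon. No bond breaks. C3-C5 drops to a single bond. The triple bond at N8 appears as a double bond in the product. C7-N8 is drawn single on both sides of the arrow. The product carries no formal charge on any atom. What is new in the product, `CS[C@@H:5]1[CH2:7][N:8]=[C:9](C)[CH2:3]1`, is a five-membered ring of four carbons and one nitrogen, closed by C9-C3 and C7-C5, with a carbon-nitrogen double bond between N8 and C9 and the methylthio group on C5, now a stereocentre drawn in a single configuration.

B3LYP-D3(BJ)/def2-SVP for energies, geometries and harmonic frequencies alike, ideal gases at 298.15 K and 1 atm each; in this class two molecules meet at the saddle point, and barriers count from the separated molecules. Added here are the changes in zero-point energy and thermal enthalpy and the entropy term, which is minus the temperature times the change in entropy. The barrier goes from 5.8 kcal/mol in electronic energy to 17.7 kcal/mol in free energy: by +11.9 kcal/mol. The entropy term alone comes to +11.3 kcal/mol: at the saddle point two molecules move as one unit, and free motion has turned into vibration. In the 104 reactions counted for this class the median correction is +13.2 kcal/mol, four in five from +12.6 kcal/mol to +13.8 kcal/mol; here it lies under that range. What to try on a further reaction of the class: add 13.2 kcal/mol, allow a margin of 0.6 kcal/mol; at least four cases in five stayed inside that. Here: 5.8 kcal/mol plus 13.2 kcal/mol makes 19.0 kcal/mol, against 17.7 kcal/mol computed: 1.3 kcal/mol apart, outside the margin.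

How often such an estimate holds was counted on some computed cases of the class; for further cases it may hold less often.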